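In the reaction `C[C@@H]1[C@@H](CO)[C@:8]2(C)[N:1]=[CH:2][C@H:6]1[N:9]=[N:5]2>>C[C@@H]1[C@@H](CO)[C:8](C)=[N:1][CH:2]=[CH:6]1.[N:9]#[N:5]`, C8 on the left carries a methyl group and is bonded to the ring carbon bearing the hydroxymethyl group, while C6 carries a hydrogen and is bonded to the ring carbon bearing a methyl group. Three bridges of two atoms join C8 and C6: N5 and N9, N1 and C2, and those two substituted ring carbons.

Which bonds must change to reach the right side? C8-N5 and N9-C6 break. C8-N1 rises to a double bond, C6-C2 rises to a double bond, N5-N9 rises to a triple bond, and C2-N1 drops to a single bond. N5 and N9 leave as a separate molecule, and the remaining atoms keep a six-membered ring that holds one nitrogen.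

The step drawn here, read from left to right, is a retro-Diels-Alder loss of dinitrogen from the bicyclic adduct of an azine and an alkene.

Where do the structures come from? The saddle point and the minima on both sides were optimised at B3LYP-D3(BJ)/def2-SVP in gas phase, and every other level here is a single point on those geometries.

That leaves three open questions. How high is the barrier at each level, what does the reaction energy come to at each, and how far does each barrier stand from the one at the geometry's own level? Unless something else is named, an energy here is an electronic energy at B3LYP-D3(BJ)/def2-SVP in the gas phase, and a barrier is counted from the reactant at its lowest located minimum.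

Now the barrier, level by level: the barrier in electronic energy above the reactant at its lowest located minimum in the gas phase, always with the saddle point and the minima on both sides as optimised at B3LYP-D3(BJ)/def2-SVP, comes to 10.5 kcal/mol at B3LYP-D3(BJ)/def2-SVP, 9.1 kcal/mol at B3LYP/6-31G(d), 9.5 kcal/mol at B3LYP/def2-SVP, 12.4 kcal/mol at PBE0-D3(BJ)/def2-TZVP, 12.8 kcal/mol at ωB97M-V/def2-TZVP and 13.3 kcal/mol at ωB97X-D/6-311+G(d,p).

What lies in energy between the two sides of the step? The geometry's own level has a reaction energy of -28.7 kcal/mol in electronic energy between the separate, relaxed molecules of the two sides at B3LYP-D3(BJ)/def2-SVP in the gas phase. Computed on the same structures, the first of the single points has a reaction energy of -33.7 kcal/mol in electronic energy between the separate, relaxed molecules of the two sides at B3LYP/6-31G(d)//B3LYP-D3(BJ)/def2-SVP in the gas phase. The second has a reaction energy of -34.9 kcal/mol in electronic energy between the separate, relaxed molecules of the two sides at B3LYP/def2-SVP//B3LYP-D3(BJ)/def2-SVP in the gas phase. The third has a reaction energy of -26.0 kcal/mol in electronic energy between the separate, relaxed molecules of the two sides at PBE0-D3(BJ)/def2-TZVP//B3LYP-D3(BJ)/def2-SVP in the gas phase. The fourth has a reaction energy of -32.8 kcal/mol in electronic energy between the separate, relaxed molecules of the two sides at ωB97M-V/def2-TZVP//B3LYP-D3(BJ)/def2-SVP in the gas phase. The fifth has a reaction energy of -31.7 kcal/mol in electronic energy between the separate, relaxed molecules of the two sides at ωB97X-D/6-311+G(d,p)//B3LYP-D3(BJ)/def2-SVP in the gas phase.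

How far, then, does each single point stand from the geometry's own level in its barrier? For the first, in electronic energy in the gas phase, the change from B3LYP-D3(BJ)/def2-SVP to B3LYP/6-31G(d)//B3LYP-D3(BJ)/def2-SVP lowers the barrier, counted from the reactant at its lowest located minimum, by 1.4 kcal/mol. For the second, in electronic energy in the gas phase, the change from B3LYP-D3(BJ)/def2-SVP to B3LYP/def2-SVP//B3LYP-D3(BJ)/def2-SVP moves the barrier, counted from the reactant at its lowest located minimum, by 0.9 kcal/mol, which counts as about the same. For the third, in electronic energy in the gas phase, the change from B3LYP-D3(BJ)/def2-SVP to PBE0-D3(BJ)/def2-TZVP//B3LYP-D3(BJ)/def2-SVP raises the barrier, counted from the reactant at its lowest located minimum, by 1.9 kcal/mol. For the fourth, in electronic energy in the gas phase, the change from B3LYP-D3(BJ)/def2-SVP to ωB97M-V/def2-TZVP//B3LYP-D3(BJ)/def2-SVP raises the barrier, counted from the reactant at its lowest located minimum, by 2.3 kcal/mol. For the fifth, in electronic energy in the gas phase, the change from B3LYP-D3(BJ)/def2-SVP to ωB97X-D/6-311+G(d,p)//B3LYP-D3(BJ)/def2-SVP raises the barrier, counted from the reactant at its lowest located minimum, by 2.8 kcal/mol.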